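Let us put the four reactions on the board and read them as drawn, beginning with the groups that sit on the reacting atoms. Take the cyano member as the template: `[C-:6]#[O+:8].C=[C:5](C#N)[NH:9]C>>C=[C:5](C#N)[C:6](=[O:8])[NH:9]C`. One reactant is carbon monoxide, `[C-:6]#[O+:8]`, with C6 bonded to O8 and to nothing besides. The other reactant is an enamine, `C=[C:5](C#N)[NH:9]C`. Its C5 carries three things: a terminal methylene carbon through a double bond, the nitrogen N9, and the group that we vary. N9 bears a methyl group and one hydrogen.

What has to change between the two drawings? In the reactant C5 and N9 are bonded directly. In the product, `C=[C:5](C#N)[C:6](=[O:8])[NH:9]C`, C6 sits between them. So C6-C5 forms, N9-C6 forms and N9-C5 breaks. The atoms C5, C6 and N9 make a three-membered ring at the transition state, and O8 hangs on C6 outside that ring. The methylene double bond on C5 is drawn the same on both sides, and so is the methyl group on N9.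

Now what differs. The varied group sits directly on C5, one of the three ring atoms, in each of the four members. In the cyano member C5 is attached to the carbon of a nitrile. In the methylideneamino member, `C=N[C:5](=C)[NH:9]C`, C5 is attached to a nitrogen that is itself doubly bonded to a methylene carbon, so here C5 carries two nitrogen atoms in the reactant. In the hydroxymethyl member, `C=[C:5](CO)[NH:9]C`, the atom on C5 is a saturated carbon with a hydroxyl group on it. In the carboxy member, `C=[C:5]([NH:9]C)C(=O)O`, it is the carbonyl carbon of an acid group. We can group them as drawn: three members attach through carbon and one through nitrogen; three groups hold a multiple bond next to C5 and one is saturated at that place.

Before we look at any number, let us hear what a forecaster who saw the structures alone had to say. The forecaster pictured C5 taking up electron density from the incoming carbon lone pair, and it reasoned that the group's ability to tolerate this negative character would decide the ranking. The cyano group was expected to stabilise that charge best while leaving the approach of C6 open, so its barrier should come out lowest. The carboxy group should come second, the forecaster argued, since its stabilising effect was thought to be a little weaker than that of the linear nitrile. For the methylideneamino group the forecaster mistakenly assumed that the N9 lone pair would be shared with the imine (the imine is only cross-conjugated, and the lone pair delocalises into the enamine double bond); it reasoned that this supposed sharing would strengthen the bond due to break, and that the member should therefore rank third. The hydroxymethyl group was expected to give the transition state nothing, so it should have the highest barrier.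

Now we need energies, and a convention for them: energies are given in electronic energy at B3LYP-D3/TZVP in the gas phase, unless something else is named, and a barrier is counted from the separate reactants, each as the data set optimised it on its own. The energies are the RGD1 data set's own, at B3LYP-D3/TZVP; the set assigned each saddle point to its reaction with a trained classifier and reports no path followed from any of them at a DFT level; bond orders and charges are ours, at B3LYP-D3(BJ)/def2-SVP on the data set's geometries.

On the ranking of the four: the blind forecast that the barriers would rise in the order the cyano member, the carboxy member, the methylideneamino member and the hydroxymethyl member does not hold: in rising order of the barrier in electronic energy at B3LYP-D3/TZVP in the gas phase (above the separate reactants, each as the data set optimised it on its own): the methylideneamino member, 73.8 kcal/mol; the hydroxymethyl member, 77.1 kcal/mol; the cyano member, 78.4 kcal/mol; the carboxy member, 80.0 kcal/mol. Across the board we have a range of 6.2 kcal/mol between the smallest and the largest value of the barrier in electronic energy at B3LYP-D3/TZVP in the gas phase (above the separate reactants, each as the data set optimised it on its own) in the series.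

What does the three-membered ring look like at the saddle point? For bond orders and charges we note that bond orders are Wiberg bond orders in the IAO basis and charges are IAO charges, at B3LYP-D3(BJ)/def2-SVP on the data set's geometries. In the geometry we find 1.78 Å for C6-C5 and 1.70 Å for N9-C5 at the transition state of the cyano member, and next to it 1.76 Å for C6-C5 and 1.69 Å for N9-C5 at the transition state of the methylideneamino member. The other two show 1.77 Å for C6-C5 and 1.72 Å for N9-C5 at the transition state of the hydroxymethyl member and 1.77 Å for C6-C5 and 1.69 Å for N9-C5 at the transition state of the carboxy member. On where the saddle point lies: the transition state is central in all four members. How far has each bond changed there? We take one member as a sample: C6-C5 has made 64% of its change in bond order at the transition state of the methylideneamino member, N9-C6 has made 66% of its change in bond order, and N9-C5 has made 44% of its change in bond order.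

Next we ask which other quantity goes from member to member along with the barrier. Let us take the reaction energies, one member at a time. The calculation has a reaction energy of -25.0 kcal/mol in electronic energy at B3LYP-D3/TZVP in the gas phase (between the molecules of the two sides, each as the data set optimised it on its own) for the methylideneamino member. Beside it we write a reaction energy of -24.0 kcal/mol in electronic energy at B3LYP-D3/TZVP in the gas phase (between the molecules of the two sides, each as the data set optimised it on its own) for the cyano member. Then comes a reaction energy of -23.3 kcal/mol in electronic energy at B3LYP-D3/TZVP in the gas phase (between the molecules of the two sides, each as the data set optimised it on its own) for the hydroxymethyl member. The fourth line on the board is a reaction energy of -22.2 kcal/mol in electronic energy at B3LYP-D3/TZVP in the gas phase (between the molecules of the two sides, each as the data set optimised it on its own) for the carboxy member. Does the reaction energy go along with the barrier here?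

Among the four members, in every pair that differs in both, the lower barrier in electronic energy at B3LYP-D3/TZVP in the gas phase goes with the lower reaction energy; in two further pairs the barrier differs though the reaction energy does not.

Now we turn to the atom that carries the varied group. For the four saddle points we write, in rising order of the charge on C5 at the transition state: the carboxy member, 0.05 e, and the cyano member, 0.06 e, about the same; the hydroxymethyl member, 0.09 e; the methylideneamino member, 0.20 e. Does the charge on C5 go along with the barrier?

Among the four members, in every pair that differs in both, the lower barrier in electronic energy at B3LYP-D3/TZVP in the gas phase goes with the more positive charge on C5 at the transition state; in one further pair the barrier differs though that charge does not.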